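Two bonds have to be made in `CC(=O)[N-:1]/[N+:7](C)=[N:4]/C.COC(=O)O[CH:3]=[CH2:2]>>COC(=O)O[C@H:3]1[N:4](C)[N:7](C)[N:1](C(C)=O)[CH2:2]1`: N4-C3 and N1-C2. The drawing has none that breaks outright, yet N4-N7 drops to a single bond and C3-C2 drops to a single bond. In `C/[N:4]=[N+:7](\C)[N-:1]C(C)=O`, N1 carries the acetyl group and the formal negative charge, N7 carries a methyl group and the formal positive charge, and N4 carries the other methyl group. In `[CH2:2]=[CH:3]OC(=O)OC`, C3 bears the methoxycarbonyloxy group through oxygen, and C2 is a methylene end. N4 thus joins the substituted carbon and N1 joins the methylene end, and the product `COC(=O)O[C@@H]1CN(C(C)=O)N(C)N1C` holds a five-membered ring of three nitrogens and two carbons. The step drawn here, read from left to right, is a 1,3-dipolar cycloaddition of an azimine to an alkene.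

The saddle point between the two sides has the endo shape; it and the minima on both sides were optimised at B3LYP-D3(BJ)/def2-SVP. Every other level in this account is a single point on that set of geometries. How high does the barrier stand at the level of the optimisation? How far does the number differ at each of the other levels, and what reaction energy does each level give? Energies are given in electronic energy at B3LYP-D3(BJ)/def2-SVP in the gas phase, unless something else is named, and a barrier is counted from the separated molecules.

The first single point keeps the basis set of the optimisation. Going from B3LYP-D3(BJ)/def2-SVP to B3LYP/def2-SVP//B3LYP-D3(BJ)/def2-SVP, in electronic energy in the gas phase, raises the barrier, counted from the separated molecules, by 10.4 kcal/mol. The next one changes the basis set alone. Going from B3LYP-D3(BJ)/def2-SVP to B3LYP-D3(BJ)/6-31G(d)//B3LYP-D3(BJ)/def2-SVP, in electronic energy in the gas phase, moves the barrier, counted from the separated molecules, by 0.8 kcal/mol, which counts as about the same. A second change of basis set, again with the functional of the optimisation, comes next. Going from B3LYP-D3(BJ)/def2-SVP to B3LYP-D3(BJ)/def2-TZVP//B3LYP-D3(BJ)/def2-SVP, in electronic energy in the gas phase, raises the barrier, counted from the separated molecules, by 7.7 kcal/mol. Then the functional is exchanged and the basis set of the optimisation stays. Going from B3LYP-D3(BJ)/def2-SVP to ωB97X-D/def2-SVP//B3LYP-D3(BJ)/def2-SVP, in electronic energy in the gas phase, raises the barrier, counted from the separated molecules, by 3.3 kcal/mol. The remaining level exchanges both functional and basis set. Going from B3LYP-D3(BJ)/def2-SVP to ωB97X-D/def2-TZVP//B3LYP-D3(BJ)/def2-SVP, in electronic energy in the gas phase, raises the barrier, counted from the separated molecules, by 10.7 kcal/mol.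

The barriers themselves come in the same order. On the geometries optimised at B3LYP-D3(BJ)/def2-SVP, the saddle point's and those of the minima on both sides, the barrier in electronic energy above the separated molecules in the gas phase comes to 7.0 kcal/mol at B3LYP-D3(BJ)/def2-SVP, 17.3 kcal/mol at B3LYP/def2-SVP, 7.7 kcal/mol at B3LYP-D3(BJ)/6-31G(d), 14.7 kcal/mol at B3LYP-D3(BJ)/def2-TZVP, 10.2 kcal/mol at ωB97X-D/def2-SVP and 17.6 kcal/mol at ωB97X-D/def2-TZVP.

Now the other end of the step, with the levels in that order once more. The calculation assigns the step a reaction energy in electronic energy between the separate, relaxed molecules of the two sides at B3LYP-D3(BJ)/def2-SVP in the gas phase that comes to -54.0 kcal/mol. Next stands a reaction energy in electronic energy between the separate, relaxed molecules of the two sides at B3LYP/def2-SVP//B3LYP-D3(BJ)/def2-SVP in the gas phase that comes to -45.2 kcal/mol, with a reaction energy in electronic energy between the separate, relaxed molecules of the two sides at B3LYP-D3(BJ)/6-31G(d)//B3LYP-D3(BJ)/def2-SVP in the gas phase that comes to -52.7 kcal/mol beside it. The series continues with a reaction energy in electronic energy between the separate, relaxed molecules of the two sides at B3LYP-D3(BJ)/def2-TZVP//B3LYP-D3(BJ)/def2-SVP in the gas phase that comes to -43.9 kcal/mol. It goes on with a reaction energy in electronic energy between the separate, relaxed molecules of the two sides at ωB97X-D/def2-SVP//B3LYP-D3(BJ)/def2-SVP in the gas phase that comes to -63.1 kcal/mol. It closes with a reaction energy in electronic energy between the separate, relaxed molecules of the two sides at ωB97X-D/def2-TZVP//B3LYP-D3(BJ)/def2-SVP in the gas phase that comes to -53.1 kcal/mol.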